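How high is the barrier of this single step? `C(N(c1c(ncn[c:4]1)N1CCNCC1)C[CH:9]=[CH2:2])(c1csc(N2Cc3c(C2=O)cc(cc3)OC)n1)=O>>O=C(N1C[C@@H:9]([c:4]2c1c(ncn2)N1CCNCC1)[CH2:2])c1csc(N2C(c3c(ccc(OC)c3)C2)=O)n1`

In kind, the step is an attack of an aryl radical on an allyl group that closes a five-membered ring.

Look at the left side with me. What do you find at C4? It is the radical carbon of a pyrimidine ring, and its two ring neighbours are a ring nitrogen and the ring carbon that bears the amide nitrogen. A piperazine ring sits on the next ring carbon along. What does the amide nitrogen carry? It carries the carbonyl group that links to the thiazole ring, and it carries the allyl group, whose double bond joins C9 and C2. C9 is the inner alkene carbon, bonded to the allyl methylene, and C2 is the terminal one.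

Now, what has to change? C9-C4 forms, and no bond breaks. C2-C9 becomes a single bond, and in the product C2 is a methylene radical carbon outside the new ring.

How does the alkene bond look across the three pictures? You have C2-C9 at 1.32 Å at the path's reactant end, a C2-C9 distance of 1.35 Å in the transition structure and a C2-C9 distance of 1.48 Å at the product end of the path. And the new bond? The optimised structures give C9-C4 of length 2.24 Å at the saddle and a C9-C4 distance of 1.53 Å at the product end of the path.

We can now turn to the energies. The neural network potential OrbMol v2 gave both energies and geometries. For what comes next, energies are gas-phase electronic energy, counted from the minimum at the start of the path.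

So, how high is the climb? The computation returns a 5.1 kcal/mol barrier. And where does the step finish? It comes out with a reaction energy of -28.0 kcal/mol, from start to end of the path. A single starting conformer stands behind the barrier. The potential was trained to match ωB97M-V in def2-TZVPD.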